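Question: which bonds have to be made and broken in `C1CC1[N+:3](=[CH2:9])[O-:6].C1C[C:4](=[O:8])C1>>C1C[C:4]2(C1)[O:6][N:3](C1CC1)[CH2:9][O:8]2`, and what does the drawing place at the reacting atoms?

The step drawn here, read from left to right, is a 1,3-dipolar cycloaddition of a nitrone to a carbonyl group.

Two bonds have to be made: C9-O8 and O6-C4. No drawn bond is lost outright; C9-N3 drops to a single bond and O8-C4 drops to a single bond. The left side has two molecules. The nitrone `[CH2:9]=[N+:3]([O-:6])C1CC1` has a methylene end, C9, double-bonded to N3; N3 bears a formal positive charge and a cyclopropyl group, and O6 on N3 bears a formal negative charge. The partner `[O:8]=[C:4]1CCC1` is cyclobutanone, whose carbonyl carbon C4 stands in a four-membered ring and bears O8 as its carbonyl oxygen. The right side has one molecule, `C1C[C:4]2(C1)[O:8][CH2:9][N:3](C1CC1)[O:6]2`, with no formal charges. It is a spiro compound: C4 is the one atom shared by the four-membered ring and a new five-membered ring of C4, O6, N3, C9 and O8. In it, C4 has four single bonds, two to oxygen and two to ring carbons, and N3 has three, the third to the cyclopropyl group.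

Each reaction energy is taken between the separate, relaxed molecules of the two sides; only the level of the energy changes: the geometries are those of B3LYP-D3(BJ)/def2-SVP; the energies are electronic, in the gas phase. At B3LYP-D3(BJ)/def2-SVP this step's reaction energy is -16.7 kcal/mol; at ωB97M-V/def2-TZVP it is -21.5 kcal/mol; the shift is -4.8 kcal/mol. Over 36 counted steps of this class, the median shift is -4.2 kcal/mol and eight of ten fall between -6.9 kcal/mol and -3.0 kcal/mol; among those counted, this step lies inside that span. On a further step of the class, the reaction energy at ωB97M-V/def2-TZVP is estimated as the one at B3LYP-D3(BJ)/def2-SVP less 4.2 kcal/mol; the margin is 2.7 kcal/mol (how far the span above reaches from its median); the margin is on the shift between the two levels alone, not on how accurate either level is. Applied to this step, the rule turns -16.7 kcal/mol into -20.9 kcal/mol (less 4.2 kcal/mol); the calculation at ωB97M-V/def2-TZVP has -21.5 kcal/mol; the difference, 0.6 kcal/mol, is inside the margin.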